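Draw the nitro member first: `O=[N+]([O-])/[CH:1]=[CH:9]/[CH:7]=[CH2:3].CC(=O)/[CH:5]=[CH:6]/C(F)(F)F>>CC(=O)[C@@H:5]1[C@@H:1]([N+](=O)[O-])[CH:9]=[CH:7][CH2:3][C@H:6]1C(F)(F)F`. Two molecules go in. The diene `[CH2:3]=[CH:7]/[CH:9]=[CH:1]/[N+](=O)[O-]` has a bare methylene group at C3, two inner carbons, C7 and C9, and the nitro group on C1. The dienophile `CC(=O)/[CH:5]=[CH:6]/C(F)(F)F` has an acetyl group on C5 and a trifluoromethyl group on C6. In the product `CC(=O)[C@H:5]1[C@H:6](C(F)(F)F)[CH2:3][CH:7]=[CH:9][C@@H:1]1[N+](=O)[O-]`, the nitro group on C1 and the acetyl group on C5 stand on neighbouring ring carbons, and the trifluoromethyl group on C6 stands next to the methylene carbon C3.

Two bonds form, C3-C6 and C1-C5, and a six-membered ring closes. C7-C9 rises to a double bond. C9-C1 drops to a single bond, C3-C7 drops to a single bond, and C6-C5 drops to a single bond.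

The other three members keep this dienophile and these bond changes. The group on C1 is what varies: `[CH2:3]=[CH:7]/[CH:9]=[CH:1]/Cl` has chlorine there, `[CH2:3]=[CH:7]/[CH:9]=[CH:1]/Br` has bromine and `[CH2:3]=[CH:7]/[CH:9]=[CH:1]/F` has fluorine. The varied group sits directly on a reacting carbon, the diene carbon that bonds to the acetyl-bearing C5. Sorting by the drawings gives two sets. The chloro, bromo and fluoro members put a single halogen atom on C1. The nitro member puts a nitrogen on C1, drawn with a positive charge and joined to two oxygens, one of them negative.

From the structures alone, a forecaster would look at two things. The forecaster reasoned that a nitro group would pull density away from C1 and make a poor match with an already depleted dienophile. The nitro member should then need the highest barrier of the four. The forecaster thought that the halogens would deactivate mildly through induction but would give density back through their lone pairs. The forecaster judged that this give-back would be strongest for fluorine. It reasoned that the size of the halogen beside the new bond would grow from fluorine through chlorine to bromine. The forecaster expected that the barriers would rise from the fluoro member through the chloro member and the bromo member to the nitro member.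

Now the energies. Barriers are counted from the separated molecules; unless something else is named they are given in electronic energy, in the gas phase, at ωB97M-V/def2-TZVP//B3LYP-D3(BJ)/def2-SVP. As to the four barriers, the blind forecast that the barriers would rise in the order the fluoro member, the chloro member, the bromo member and the nitro member stays open: the calculation does not settle it: in rising order of the barrier in electronic energy above the separated molecules at ωB97M-V/def2-TZVP//B3LYP-D3(BJ)/def2-SVP in the gas phase: the fluoro member, 12.7 kcal/mol, and the chloro member, 13.2 kcal/mol, and the bromo member, 13.3 kcal/mol, and the nitro member, 13.7 kcal/mol, about the same. The members span a range of 1.0 kcal/mol between the lowest and the highest value of the barrier in electronic energy above the separated molecules at ωB97M-V/def2-TZVP//B3LYP-D3(BJ)/def2-SVP in the gas phase in the series.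

What else changes from member to member? Start with the energy of the whole reaction. In rising order of the reaction energy in electronic energy between the separate, relaxed molecules of the two sides at ωB97M-V/def2-TZVP//B3LYP-D3(BJ)/def2-SVP in the gas phase: the bromo member, -51.5 kcal/mol, and the fluoro member, -51.0 kcal/mol, and the chloro member, -50.7 kcal/mol, and the nitro member, -50.7 kcal/mol, about the same.

Next come the carbons where the new bonds form. Charges are IAO charges and bond orders are Wiberg bond orders in the IAO basis, at B3LYP-D3(BJ)/def2-SVP. C1 carries the varied group, and C5 is its partner in the new bond. In rising order of the charge on C1 at the transition state: the bromo member, -0.18 e; the chloro member, -0.13 e; the nitro member, -0.09 e; the fluoro member, 0.18 e. On the partner carbon, in rising order of the charge on C5 at the transition state: the fluoro member, -0.21 e, and the bromo member, -0.20 e, and the chloro member, -0.20 e, about the same; the nitro member, -0.17 e. The atoms of the other new bond carry -0.22 e on C3 at the transition state of the nitro member and -0.16 e on C6. The fluoro member has -0.25 e on C3 at the transition state of the fluoro member and -0.15 e on C6. The chloro member shows -0.24 e on C3 at the transition state of the chloro member and -0.15 e on C6. The bromo member shows -0.24 e on C3 at the transition state of the bromo member and -0.15 e on C6.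

How far has each new bond come at the saddle point? Begin again with the nitro case: C3-C6 stands at 42% of its change in bond order at the transition state of the nitro member, and C1-C5 stands at 26% of its change in bond order. Turning to fluorine, C3-C6 stands at 41% of its change in bond order at the transition state of the fluoro member, and C1-C5 stands at 23% of its change in bond order. With chlorine on the diene, C3-C6 stands at 44% of its change in bond order at the transition state of the chloro member, and C1-C5 stands at 24% of its change in bond order. With bromine there, C3-C6 stands at 44% of its change in bond order at the transition state of the bromo member, and C1-C5 stands at 24% of its change in bond order. On where the saddle point sits along the path, the transition state is early in all four members.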